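`C[C:8](=[CH2:2])[C:3](C)=[C:5](O)O`

Bonds to track, by label: C5-C2 forms, and that is the one new bond. Around it, as drawn, C5-C3 drops to a single bond, C3-C8 rises to a double bond, and C8-C2 drops to a single bond. Nothing breaks outright.

The starting material is `C[C:8](=[CH2:2])[C:3](C)=[C:5](O)O`. It is an open chain in which C2 is a methylene end double-bonded to C8, C8 is single-bonded to C3, and C3 is double-bonded to C5. C5 carries both hydroxyl groups; C8 and C3 each carry a methyl group. Joining the two chain ends C5 and C2 gives `C[C:8]1=[C:3](C)[C:5](O)(O)[CH2:2]1`, a four-membered carbocycle whose one double bond lies between the two methyl-bearing carbons, while C5 keeps its two hydroxyl groups and now has four single bonds. At the saddle point the reacting atoms form a ring of four atoms: C2, C8, C3 and C5.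

Note to self on how the numbers hang together. The saddle point and the minima on both sides of it were optimised at B3LYP-D3(BJ)/def2-SVP in the gas phase. Every other level is a single point on those same structures. Convention for these notes: what follows is electronic energy at B3LYP-D3(BJ)/def2-SVP in the gas phase wherever nothing else is named, with each barrier counted from the minimum at the reactant end of the path.

Questions to carry forward. How high is the climb to the ring closure? How much does that number move when only the level changes and the structures stay put? Which way does each change go?

Shifts come ahead of the absolute values, going through the levels by name. Starting with the sibling of the geometry's own level, in electronic energy in the gas phase, the change from B3LYP-D3(BJ)/def2-SVP to B3LYP/def2-SVP//B3LYP-D3(BJ)/def2-SVP moves the barrier, counted from the minimum at the reactant end of the path, by 0.3 kcal/mol, which counts as about the same. Next level along, in electronic energy in the gas phase, the change from B3LYP-D3(BJ)/def2-SVP to M06-2X/def2-TZVP//B3LYP-D3(BJ)/def2-SVP raises the barrier, counted from the minimum at the reactant end of the path, by 2.3 kcal/mol. For the remaining one, in electronic energy in the gas phase, the change from B3LYP-D3(BJ)/def2-SVP to ωB97M-V/def2-TZVP//B3LYP-D3(BJ)/def2-SVP moves the barrier, counted from the minimum at the reactant end of the path, by 0.5 kcal/mol, which counts as about the same.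

Now the barriers themselves, same order of levels. The geometry's own level has a 42.8 kcal/mol barrier in electronic energy above the minimum at the reactant end of the path at B3LYP-D3(BJ)/def2-SVP in the gas phase. Its sibling yields a 42.4 kcal/mol barrier in electronic energy above the minimum at the reactant end of the path at B3LYP/def2-SVP//B3LYP-D3(BJ)/def2-SVP in the gas phase. Then comes a 45.1 kcal/mol barrier in electronic energy above the minimum at the reactant end of the path at M06-2X/def2-TZVP//B3LYP-D3(BJ)/def2-SVP in the gas phase. The list of barriers closes with a 43.2 kcal/mol barrier in electronic energy above the minimum at the reactant end of the path at ωB97M-V/def2-TZVP//B3LYP-D3(BJ)/def2-SVP in the gas phase.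

Separate matter: where does the ring end up relative to the open chain? For the geometry's own level the calculation finds a reaction energy of 11.5 kcal/mol in electronic energy between the minima at the two ends of the path at B3LYP-D3(BJ)/def2-SVP in the gas phase. The sibling level comes out with a reaction energy of 10.3 kcal/mol in electronic energy between the minima at the two ends of the path at B3LYP/def2-SVP//B3LYP-D3(BJ)/def2-SVP in the gas phase. The third entry is a reaction energy of 8.7 kcal/mol in electronic energy between the minima at the two ends of the path at M06-2X/def2-TZVP//B3LYP-D3(BJ)/def2-SVP in the gas phase. The fourth is a reaction energy of 6.6 kcal/mol in electronic energy between the minima at the two ends of the path at ωB97M-V/def2-TZVP//B3LYP-D3(BJ)/def2-SVP in the gas phase.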